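We begin with what both reactions share. The same diene, `C=C/C=C/SC`, meets an aldehyde, and with the atoms labelled the oxazol-2-yl reaction is drawn as `CS/[CH:9]=[CH:2]/[CH:1]=[CH2:3].c1coc(C[CH:6]=[O:5])n1>>CS[C@H:9]1[CH:2]=[CH:1][CH2:3][O:5][C@@H:6]1Cc1ncco1`. C9 of the diene bonds to the aldehyde carbon C6, and the methylene end C3 bonds to the carbonyl oxygen O5. A six-membered ring closes, holding C9, C2, C1, C3, O5 and C6. On the way C6-O5 drops to a single bond, C9-C2 and C1-C3 drop to single bonds, and C2-C1 rises to a double bond. All of that is common to the two reactions.

What differs sits on the aldehyde partner, `[O:5]=[CH:6]Cc1ncco1` in one reaction and `[O:5]=[CH:6]Cc1ccco1` in the other. Neither C6 nor O5 carries the changed group, and one methylene stands between it and C6. The two five-membered rings differ in one atom: beside the point of attachment, the 2-furyl ring has a carbon with its hydrogen, and the oxazol-2-yl ring has a nitrogen.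

Does that one atom reach the barrier at all? Does it reach the two new bonds, or the place where the step ends?

For the energies to come, energies are given in electronic energy at ωB97M-V/def2-TZVP//B3LYP-D3(BJ)/def2-SVP in the gas phase and a barrier is counted from the separated molecules, unless something else is named. Now the barrier itself: going from the 2-furyl member to the oxazol-2-yl member lowers the barrier in electronic energy above the separated molecules at ωB97M-V/def2-TZVP//B3LYP-D3(BJ)/def2-SVP in the gas phase by 2.4 kcal/mol, from 25.1 kcal/mol to 22.7 kcal/mol.

Next we look at each transition state, and we need a measure for the bonds: by bond order is meant the Wiberg bond order in the IAO basis, at B3LYP-D3(BJ)/def2-SVP. The changed group stands one methylene from C6. The bond to ask about next is C9-C6, and then C3-O5. How far has each come in the two members, and how evenly? The two members are about the same in the mean share of their change in bond order that the two forming bonds have made, the share of its change in bond order that C9-C6 has made, the share of its change in bond order that C3-O5 has made and the synchronicity, all at the transition state. Within the 2-furyl member, C9-C6 and C3-O5 are about equally far along at the transition state of the 2-furyl member. And along the path, the transition state is central in both members.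

Where does the step end? The reaction energy in electronic energy between the separate, relaxed molecules of the two sides at ωB97M-V/def2-TZVP//B3LYP-D3(BJ)/def2-SVP in the gas phase for the oxazol-2-yl member, -28.3 kcal/mol, is lower than that for the 2-furyl member, -27.0 kcal/mol.

We close on the barriers once again: the barrier in electronic energy above the separated molecules at B3LYP-D3(BJ)/def2-SVP in the gas phase for the 2-furyl member, 18.9 kcal/mol, is higher than that for the oxazol-2-yl member, 15.8 kcal/mol.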